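Before trusting any barrier for this step, I read what the drawing alone gives. In `[CH2:5]=[N+:8]=[N-:2].C/[CH:7]=[CH:4]/Sc1ccccc1>>C[C@H:7]1[N:2]=[N:8][CH2:5][C@@H:4]1Sc1ccccc1` the first molecule, `[CH2:5]=[N+:8]=[N-:2]`, is a chain of three atoms: the methylene carbon C5, the central nitrogen N8 with a formal positive charge, and the terminal nitrogen N2 with a formal negative charge. The second molecule, `C/[CH:7]=[CH:4]/Sc1ccccc1`, has a carbon-carbon double bond between C7 and C4. C7 bears a methyl group; C4 bears a sulfur atom that in turn carries a phenyl ring. The methyl group and the sulfur stand trans across the double bond.

What has to change to reach `C[C@H:7]1[N:2]=[N:8][CH2:5][C@@H:4]1Sc1ccccc1`? Two bonds form: C5-C4 is a new bond, and N2-C7 is a new bond. C4-C7 drops to a single bond, and C5-N8 drops to a single bond. The product as drawn is a five-membered ring, with the methyl group and the sulfur substituent on neighbouring ring carbons. At the saddle point the reacting atoms form a ring of five atoms: C5, N8, N2, C7 and C4.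

Nothing so far says how high the barrier is. A barrier is always a barrier at some level. The convention comes ahead of any energy: unless something else is named, an energy here is an electronic energy at B3LYP-D3(BJ)/def2-SVP in the gas phase, and a barrier is counted from the separated molecules. The saddle point and the minima on both sides were optimised at B3LYP-D3(BJ)/def2-SVP; every other level enters as a single point on those structures.

How high is the climb at the geometry's own level, and what do the other three levels make of it? Level by level, with the saddle point and the minima on both sides kept as optimised at B3LYP-D3(BJ)/def2-SVP, the barrier in electronic energy above the separated molecules in the gas phase comes to 13.3 kcal/mol at B3LYP-D3(BJ)/def2-SVP, 19.2 kcal/mol at B3LYP/6-31G(d), 14.3 kcal/mol at M06-2X/6-31G(d) and 17.0 kcal/mol at ωB97X-D/6-311+G(d,p).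

What of the energy of the reaction itself? At the geometry's own level the ring closure shows a reaction energy in electronic energy between the separate, relaxed molecules of the two sides at B3LYP-D3(BJ)/def2-SVP in the gas phase that comes to -32.3 kcal/mol. Next comes a reaction energy in electronic energy between the separate, relaxed molecules of the two sides at B3LYP/6-31G(d)//B3LYP-D3(BJ)/def2-SVP in the gas phase that comes to -28.2 kcal/mol. The third level yields a reaction energy in electronic energy between the separate, relaxed molecules of the two sides at M06-2X/6-31G(d)//B3LYP-D3(BJ)/def2-SVP in the gas phase that comes to -41.8 kcal/mol. The fourth has a reaction energy in electronic energy between the separate, relaxed molecules of the two sides at ωB97X-D/6-311+G(d,p)//B3LYP-D3(BJ)/def2-SVP in the gas phase that comes to -38.7 kcal/mol.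

How far, then, does each barrier stand from that of the geometry's own level? In the same order of levels, going from B3LYP-D3(BJ)/def2-SVP to B3LYP/6-31G(d)//B3LYP-D3(BJ)/def2-SVP, in electronic energy in the gas phase, raises the barrier, counted from the separated molecules, by 5.9 kcal/mol. For the next one, going from B3LYP-D3(BJ)/def2-SVP to M06-2X/6-31G(d)//B3LYP-D3(BJ)/def2-SVP, in electronic energy in the gas phase, moves the barrier, counted from the separated molecules, by 1.0 kcal/mol, which counts as about the same. Finally, going from B3LYP-D3(BJ)/def2-SVP to ωB97X-D/6-311+G(d,p)//B3LYP-D3(BJ)/def2-SVP, in electronic energy in the gas phase, raises the barrier, counted from the separated molecules, by 3.8 kcal/mol.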